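The diene `[CH2:4]=[CH:7][C:2](=[CH2:6])Br` carries a bromine on C2, an inner carbon of its four-carbon chain, and ends in the two methylene carbons C4 and C6. Its partner `CO/[CH:5]=[CH:1]/[N+](=O)[O-]` is a trans alkene with a methoxy group on C5 and a nitro group on C1. In the product `CO[C@@H:5]1[CH2:4][CH:7]=[C:2](Br)[CH2:6][C@H:1]1[N+](=O)[O-]` these six carbons make up a cyclohexene ring. Two carbon-carbon bonds are needed for that: C4-C5 forms and C6-C1 forms. Within the diene, C4-C7 drops to a single bond, C2-C6 drops to a single bond, and C7-C2 rises to a double bond. In the alkene, C5-C1 drops to a single bond. At the transition state the reacting atoms form a ring of six atoms, and the approach is endo.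

From the structures alone, the forecaster reasoned that the nitro group pulls electron density from the alkene while the methoxy group pushes density toward the nitro-bearing carbon. It reasoned that the bromine on the inner carbon would perturb the diene without strongly altering its reactivity. Such a strong acceptor should bring the barrier well below that of an unactivated alkene. For the reaction energy, the forecaster argued that trading two pi bonds for two sigma bonds should release much energy, that the conjugation given up would cost little against that gain, and that the new ring would add nothing against it.

A word on convention comes with the energies: what follows is electronic energy at ωB97M-V/def2-TZVP on geometries from B3LYP-D3(BJ)/def2-SVP in the gas phase wherever nothing else is named, with each barrier counted from the separated molecules. The saddle point then stands at a barrier of 24.2 kcal/mol in electronic energy above the separated molecules at ωB97M-V/def2-TZVP//B3LYP-D3(BJ)/def2-SVP in the gas phase. The blind forecast of 17.0 kcal/mol for the barrier in electronic energy above the separated molecules at ωB97M-V/def2-TZVP//B3LYP-D3(BJ)/def2-SVP in the gas phase was 7.2 kcal/mol too low. The cyclohexene lies at a -45.7 kcal/mol reaction energy in electronic energy between the separate, relaxed molecules of the two sides at ωB97M-V/def2-TZVP//B3LYP-D3(BJ)/def2-SVP in the gas phase. On this second quantity, the blind forecast of -35.0 kcal/mol for the reaction energy in electronic energy between the separate, relaxed molecules of the two sides at ωB97M-V/def2-TZVP//B3LYP-D3(BJ)/def2-SVP in the gas phase was 10.7 kcal/mol too high.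

The same saddle point can also be counted from another zero. The two partners form a complex on their way to the saddle point, and from it the calculation finds a barrier of 26.0 kcal/mol in electronic energy above the complex of the two partners at ωB97M-V/def2-TZVP//B3LYP-D3(BJ)/def2-SVP in the gas phase. At the level of the geometries, counted from the complex of the two partners the barrier in electronic energy at B3LYP-D3(BJ)/def2-SVP in the gas phase is 2.9 kcal/mol higher than counted from the separated molecules. One caution: in a basis of this size each partner borrows the other's basis functions once the two are close, which lowers the complex and the transition state by a few kcal/mol against the separated molecules (basis-set superposition).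

The remaining choice is the level applied to the fixed geometries. Side by side, the barrier in electronic energy above the separated molecules in the gas phase, always with the saddle point and the minima on both sides as optimised at B3LYP-D3(BJ)/def2-SVP, comes to 17.2 kcal/mol at B3LYP-D3(BJ)/def2-SVP, 22.3 kcal/mol at B3LYP-D3(BJ)/def2-TZVP, 18.6 kcal/mol at M06-2X/6-31G(d), 23.2 kcal/mol at M06-2X/def2-TZVP and 24.2 kcal/mol at ωB97M-V/def2-TZVP. Against the geometry's own level, going from B3LYP-D3(BJ)/def2-SVP to B3LYP-D3(BJ)/def2-TZVP//B3LYP-D3(BJ)/def2-SVP, in electronic energy in the gas phase, raises the barrier, counted from the separated molecules, by 5.1 kcal/mol. With the other functional, going from B3LYP-D3(BJ)/def2-SVP to M06-2X/6-31G(d)//B3LYP-D3(BJ)/def2-SVP, in electronic energy in the gas phase, raises the barrier, counted from the separated molecules, by 1.5 kcal/mol, and going from B3LYP-D3(BJ)/def2-SVP to M06-2X/def2-TZVP//B3LYP-D3(BJ)/def2-SVP, in electronic energy in the gas phase, raises the barrier, counted from the separated molecules, by 6.1 kcal/mol.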